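`C[C@H](C1CCC1)[CH:6]=[O+:7][BH3-:5]`

Bonds to track: H5-C6 has to form and B5-H5 has to break, in `C[C@H](C1CCC1)[CH:6]=[O+:7][BH3-:5]>>C[C@H](C1CCC1)[CH2:6][O:7][BH2:5]`. The step drawn here, read from left to right, is a hydride shift from boron to carbon in the Lewis adduct of a borane and a carbonyl compound. The reactant, `[BH3-:5][O+:7]=[CH:6][C@H](C)C1CCC1`, has O7 bonded to B5 and doubly bonded to C6. O7 carries the formal plus charge and B5 the formal minus charge. B5 holds three hydrogens, H5 among them. C6 holds one hydrogen and one carbon neighbour, a stereocentre that also bears a methyl group and a cyclobutane ring. In the product, `[BH2:5][O:7][CH2:6][C@H](C)C1CCC1`, the former H5 is bonded to C6, which now holds two hydrogens. C6-O7 drops to a single bond. O7 is a neutral oxygen bridging C6 and B5, and B5 is a neutral boron with two hydrogens. Every barrier is taken from the reactant at its lowest located minimum; barriers are told in electronic energy, at B3LYP-D3(BJ)/def2-SVP; no structure was relaxed in a solvent model: each such model acts on the gas-phase geometries as they are. This step has a barrier of 15.8 kcal/mol in the gas phase and one of 17.6 kcal/mol in a conductor-like polarizable continuum model of toluene; that makes a shift of +1.8 kcal/mol. With 257 steps of this class counted, eight of ten shifts lie from +1.1 kcal/mol to +1.9 kcal/mol, around a median of +1.5 kcal/mol; this step, itself counted, lies within that span. Turning to a further step of this class, the barrier in the gas phase plus 1.5 kcal/mol serves as the estimate of the one in the conductor-like model of toluene; the margin on that is 0.4 kcal/mol (so far does the span reach from its median); that margin is on the change of medium alone. Carried out on this step, the rule gives 15.8 kcal/mol plus 1.5 kcal/mol, that is 17.3 kcal/mol; the calculation in the conductor-like model of toluene gives 17.6 kcal/mol, a distance of 0.3 kcal/mol, inside the margin; without the 1.5 kcal/mol of the rule the gap is 1.8 kcal/mol.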